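How does the step `C[CH:5]=[C:7]=O.O=[C:1]=[CH:8]Cl>>C[C@H:5]1[C:7](=O)[C@H:8](Cl)[C:1]1=O` run, and what do I allow for its barrier on a next step of the same class?

Start with the bonds: C5-C1 forms, C7-C8 forms, C5-C7 drops to a single bond, and C8-C1 drops to a single bond. As drawn, from left to right, this step is a [2+2] cycloaddition of two ketenes to a cyclobutane-1,3-dione.

Now take the two molecules one at a time. The left-hand ketene, `C[CH:5]=[C:7]=O`, has C7 as its central carbon, doubly bonded to C5 on one side and to oxygen on the other. C5 is its substituted end and carries one methyl group and one hydrogen. The right-hand ketene, `O=[C:1]=[CH:8]Cl`, has C1 as its central carbon, doubly bonded to C8 on one side and to oxygen on the other. C8 is its substituted end and carries one chlorine and one hydrogen.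

Next, look at how the labels pair these atoms. The new bond C5-C1 joins the substituted end of the left-hand ketene to the central carbon of the right-hand one. The new bond C7-C8 joins the central carbon of the left-hand ketene to the substituted end of the right-hand one. C1 and C7 stay unbonded to each other, and so do C5 and C8. Neither oxygen takes part in a new bond.

The product `C[C@H:5]1[C:7](=O)[C@H:8](Cl)[C:1]1=O` holds a new four-membered carbon ring that runs C5, C7, C8, C1 and back to C5. C1 and C7 are now ring carbonyl carbons, and C5 and C8 are stereocentres, each with its configuration specified as drawn.

Electronic energies in the gas phase, barriers from the separated molecules; both levels on geometries from B3LYP-D3(BJ)/def2-SVP. This step's barrier reads 13.1 kcal/mol at B3LYP/def2-SVP and 7.8 kcal/mol at B3LYP-D3(BJ)/def2-SVP, a move by -5.3 kcal/mol. The 99 steps of its class computed alike show -6.1 kcal/mol in the median for that change, eight of ten between -8.0 kcal/mol and -4.8 kcal/mol: this step lies inside that span. In eight of ten or more of these steps the class's median, added to the barrier at B3LYP/def2-SVP, gave the barrier at B3LYP-D3(BJ)/def2-SVP to within 1.9 kcal/mol: on a next step of the class computed alike allow for that much. For this step too the sum came within the allowance: 7.0 kcal/mol, 0.8 kcal/mol from its barrier at B3LYP-D3(BJ)/def2-SVP.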